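Question: how high is the barrier, how long are the two new bonds at the transition state, and where on the path does that transition state lie, when `Cl[C:3]#[N+:7][N-:9]c1ccccc1` adds to `[CH2:1]=[CH:6]C=O` to give `O=C[C@H]1CC(Cl)=NN1c1ccccc1`?

The forecaster thought at once of a cycloaddition in which a three-atom unit adds across an alkene. It reasoned that the carbon end of that unit would be its more reactive end and would seek the open, unsubstituted end of the alkene. From this the forecaster concluded that the carbon-carbon contact should be the tighter of the two at the transition state, and that the nitrogen-carbon contact should be the longer one. The forecaster judged additions of this family to be quick. It thought, though, that a free energy counted from a complex of the two molecules would have to pay for locking them in place and for giving up what the complex had won. The barrier it expected was set by weighing these two thoughts against each other. The forecaster reasoned that making two strong bonds and a stable ring would release much energy, and that the transition state should therefore come early on the path.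

Now the structures as drawn. Partner A is `Cl[C:3]#[N+:7][N-:9]c1ccccc1`, which bears C3, N7 and N9, and partner B is `[CH2:1]=[CH:6]C=O`, which bears C1 and C6. In the labelled form the reaction is `Cl[C:3]#[N+:7][N-:9]c1ccccc1.O=C[CH:6]=[CH2:1]>>O=C[C@@H:6]1[N:9](c2ccccc2)[N:7]=[C:3](Cl)[CH2:1]1`. C3 carries the chlorine, N9 carries the phenyl ring, and N7 stands between them. C1 is the methylene end of the alkene and C6 bears the aldehyde group. C3-C1 forms and N9-C6 forms, so a five-membered ring closes in the product. In the transition state that was located, the aldehyde's carbonyl group is s-trans to the reacting C1-C6 double bond, and the path runs in one stage.

The geometry comes next, starting with the carbon-carbon contact. The optimised saddle point has a C3-C1 distance of 2.41 Å at the transition state. The forecast of 2.20 Å for C3-C1 came out 0.21 Å too short. At the end of the reaction this bond settles at a C3-C1 distance of 1.51 Å at the product end of the path. The other contact runs from the nitrogen that bears the phenyl ring to the carbon next to the aldehyde group. For it the calculation finds an N9-C6 distance of 2.61 Å at the transition state. On this second length, the forecast of 2.55 Å for N9-C6 came out 0.06 Å too short, which counts as a hit. In the ring the same pair of atoms shows an N9-C6 distance of 1.47 Å at the product end of the path.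

How far has the bonding come at this geometry? A word on the measures is needed: the charges are IAO charges and the bond orders are of Wiberg's kind, in the IAO basis, at B3LYP-D3(BJ)/def2-SVP. By these measures C3-C1 has made 17% of its change in bond order at the transition state, and N9-C6 has made 9% of its change in bond order. The alkene bond of partner B keeps a bond order of 1.70 for C1-C6, and the nitrogen-nitrogen bond of partner A has a bond order of 1.47 for N7-N9. Over both new bonds, the two forming bonds have made 13% of their change in bond order on average. As to the place of the saddle point on the path, the blind forecast that the transition state would be early holds: the transition state is early.

What passes between the two molecules at that point? The orbital energies say that the gap from the HOMO of partner A to the LUMO of partner B at B3LYP-D3(BJ)/def2-SVP, 4.1 eV, is smaller than the gap from the HOMO of partner B to the LUMO of partner A at B3LYP-D3(BJ)/def2-SVP, 4.7 eV. In charge, partner A has given up 0.07 e of charge at the transition state.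

The energies remain, and their convention has to be fixed: energies are given in free energy (low modes after Grimme, 1 M) at ωB97M-V/def2-TZVP//B3LYP-D3(BJ)/def2-SVP in the gas phase, unless something else is named, and a barrier is counted from the complex of the two partners. The ring closure as a whole comes with a reaction energy of -61.8 kcal/mol in free energy (low modes after Grimme, 1 M) between the minima at the two ends of the path at ωB97M-V/def2-TZVP//B3LYP-D3(BJ)/def2-SVP in the gas phase. A split of the electronic energy at the saddle point is also at hand: the 5.0 kcal/mol of electronic energy to distort partner A, the 1.2 kcal/mol of electronic energy to distort partner B and the electronic interaction energy of -12.1 kcal/mol between them add up to the barrier of -5.9 kcal/mol in electronic energy above the separated molecules at B3LYP-D3(BJ)/def2-SVP in the gas phase. The quantity that the question asks for is the climb out of the complex, and the computed path yields a barrier of 5.6 kcal/mol in free energy (low modes after Grimme, 1 M) above the complex of the two partners at ωB97M-V/def2-TZVP//B3LYP-D3(BJ)/def2-SVP in the gas phase. Set against this number, the blind forecast of 14.0 kcal/mol for the barrier in free energy (low modes after Grimme, 1 M) above the complex of the two partners at ωB97M-V/def2-TZVP//B3LYP-D3(BJ)/def2-SVP in the gas phase came out 8.4 kcal/mol too high.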